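How does the step `COC(=O)[C:5]1=[C:3](C#N)[C:9](=[O:7])[C:6](=[O:10])[O:1]1>>COC(=O)[C:5]([C:3](C#N)=[C:9]=[O:7])=[O:1].[C-:6]#[O+:10]` run, bond by bond, and how high is its barrier?

Let us start with the drawing. The ring as drawn has five members. Going round it, one meets O1, C5, C3, C9 and C6. The ester group sits on C5, next to O1, and the cyano group sits on C3. C9 carries O7 and C6 carries O10, each as a carbonyl oxygen, so two carbonyl carbons stand side by side in the ring. Two bonds break, O1-C6 and C6-C9, and that frees C6 with O10, while C6-O10 rises to a triple bond. O1 stays on C5, and O1-C5 rises to a double bond. C9 and O7 stay on C3, where C9-C3 rises to a double bond and C3-C5 drops to a single bond. The step drawn here, read from left to right, is a loss of carbon monoxide from a furan-2,3-dione to an alpha-oxoketene.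

What would one expect from these structures alone? The forecaster reasoned that C6-C9 would lengthen first. It reasoned that the two carbonyl carbons would weaken this bond, and that stretching it would be rewarded at once by the ketene growing on C3 and C9. The forecaster thought that O1-C6 would have partial double-bond character from the ring oxygen, and that it would resist stretching until C6-C9 had largely gone. The path was expected to run in two stages under one barrier, and the rupture of O1-C6 would complete on the far side. The transition state was expected to be central. The forecaster reasoned that the pull of the ester group and the cyano group should lower the barrier somewhat.

Now to the calculation: unless the sentence names something else, read every energy as electronic energy at B3LYP-D3(BJ)/def2-SVP in the gas phase and every barrier as measured from the minimum at the reactant end of the path. Bond orders are Wiberg bond orders in the IAO basis.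

Look at C6 and its two bonds: 50% into the stretch of the path in which the bonds change, the electronic energy at B3LYP-D3(BJ)/def2-SVP in the gas phase stands at 27.7 kcal/mol above the minimum at the reactant end of the path; O1-C6 is 2.14 Å long (bond order 0.20), C6-C9 is 2.05 Å long (0.38).

How high is the barrier? The calculation finds a 25.7 kcal/mol barrier at ωB97M-V/def2-TZVP//B3LYP-D3(BJ)/def2-SVP in the gas phase, in electronic energy, above the minimum at the reactant end of the path. Beside it stands a 27.7 kcal/mol barrier at B3LYP-D3(BJ)/def2-SVP in the gas phase, in electronic energy, above the minimum at the reactant end of the path. The blind forecast of 33.0 kcal/mol for the barrier in electronic energy above the minimum at the reactant end of the path at B3LYP-D3(BJ)/def2-SVP in the gas phase lies 5.3 kcal/mol over the calculated value.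

Where does the transition state lie? 52% of the stretch of the path in which the bonds change lies before the transition state. The blind forecast that the transition state would be central does not hold: judged by how far the bond changes have come at the transition state, 71% on average (under 40% early, over 60% late), the transition state is late; the per cent of the stretch says where it lies on the way, which is another measure.

Do the two bonds change together or one after the other? The blind forecast that C6-C9 would change before O1-C6 along the path does not hold: along the path O1-C6 changes before C6-C9. O1-C6 has made half of its change by 23% of the stretch of the path in which the bonds change, and C6-C9 has made half of its change by 46% of that stretch. As for the shape of the path, the blind forecast that the path would run in two stages does not hold: the path runs in one stage.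

Return to O1-C6 and C6-C9: 74% into the stretch of the path in which the bonds change, the electronic energy at B3LYP-D3(BJ)/def2-SVP in the gas phase stands at 26.5 kcal/mol above the minimum at the reactant end of the path; O1-C6 is 2.35 Å long (bond order 0.10), C6-C9 is 2.39 Å long (0.15). The path goes on beyond the point at 74% of that stretch: the energy there is still 7.0 kcal/mol above the minimum at the product end of the path. The step has a 19.5 kcal/mol reaction energy at B3LYP-D3(BJ)/def2-SVP in the gas phase, in electronic energy, between the minima at the two ends of the path. B3LYP-D3(BJ)/def2-SVP puts this step's reaction energy too high: on the same geometries ωB97M-V/def2-TZVP gives +12.1 kcal/mol.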